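`[H]/N=[C:2]1\C[NH:9][CH2:1][N:6]1O`

Two bonds have to be broken and one made in this fragmentation. N6-C2 breaks, C1-N9 breaks, and N9-C2 forms. C1-N6, drawn single in the reactant, rises to a double bond in the product that carries it away.

The reactant `[H]/N=[C:2]1\C[NH:9][CH2:1][N:6]1O` is a five-membered ring. In it C2 bears the exocyclic imine group and is joined to N6, the nitrogen that carries the hydroxyl group. The methylene carbon C1 lies between N6 and the ring amine N9, and an unlabelled methylene group links N9 back to C2. Cutting the ring on both sides of the C1 and N6 pair releases that pair as `O[N:6]=[CH2:1]`. What remains is C2, the unlabelled methylene group and N9, and the new bond between N9 and C2 closes these into the three-membered ring of `[H]/N=[C:2]1\C[NH:9]1`. At the saddle point the reacting atoms C1, N6, C2 and N9 form a ring of four atoms.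

A review of this case has to be clear about what is shown. The saddle point and the minima on both sides of it were optimised once, and every other level enters as an energy evaluation on those structures. The conventions are these: the level is B3LYP-D3(BJ)/def2-SVP in the gas phase and the energies are given in electronic energy, unless something else is named; a barrier is counted from the minimum at the reactant end of the path.

Two questions are open. How high is the barrier for exchanging these bonds through a four-atom ring? And by how many kilocalories does that figure differ when the same structures are evaluated at the other levels?

For the geometry's own level, the search yields a barrier of 90.4 kcal/mol in electronic energy above the minimum at the reactant end of the path at B3LYP-D3(BJ)/def2-SVP in the gas phase. The products lie at a reaction energy of 35.8 kcal/mol in electronic energy between the minima at the two ends of the path at B3LYP-D3(BJ)/def2-SVP in the gas phase.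

Next in line by name is the level that keeps the basis set. Here the calculation finds a barrier of 90.7 kcal/mol in electronic energy above the minimum at the reactant end of the path at B3LYP/def2-SVP//B3LYP-D3(BJ)/def2-SVP in the gas phase, along with a reaction energy of 33.2 kcal/mol in electronic energy between the minima at the two ends of the path at B3LYP/def2-SVP//B3LYP-D3(BJ)/def2-SVP in the gas phase. As for the difference, set against B3LYP-D3(BJ)/def2-SVP, B3LYP/def2-SVP//B3LYP-D3(BJ)/def2-SVP moves the barrier, counted from the minimum at the reactant end of the path, by 0.3 kcal/mol, which counts as about the same, both in electronic energy in the gas phase.

The remaining level is the one of the other name. On the same structures it returns a barrier of 90.6 kcal/mol in electronic energy above the minimum at the reactant end of the path at M06-2X/def2-TZVP//B3LYP-D3(BJ)/def2-SVP in the gas phase, and for the products a reaction energy of 36.3 kcal/mol in electronic energy between the minima at the two ends of the path at M06-2X/def2-TZVP//B3LYP-D3(BJ)/def2-SVP in the gas phase. For the barrier, set against B3LYP-D3(BJ)/def2-SVP, M06-2X/def2-TZVP//B3LYP-D3(BJ)/def2-SVP moves the barrier, counted from the minimum at the reactant end of the path, by 0.2 kcal/mol, which counts as about the same, both in electronic energy in the gas phase.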